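Student: An alcohol and an imine give one molecule here, but the oxygen lands on the imine carbon and the ethyl carbon on nitrogen. How does that happen in one step?

What does the saddle point look like when a carbon-oxygen bond is exchanged for two new bonds inside a small ring? Read the drawn structures before anything else. The reactants are `[H]/[N:5]=[C:7](\C)CC` and `C[CH2:4][OH:1]`, and the product is `CC[C:7](C)([NH:5][CH2:4]C)[OH:1]`. The hydroxyl oxygen O1 of the alcohol is bonded to the methylene carbon C4. The imine nitrogen N5 carries a hydrogen and is doubly bonded to C7, which bears a methyl and an ethyl group. In the product O1 keeps its hydrogen and sits on C7, while C4 sits on N5. So C4-N5 forms, O1-C7 forms, C4-O1 breaks, and C7-N5 drops to a single bond. The four reacting atoms O1, C4, N5 and C7 form a ring of four atoms at the transition state.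

The energies are electronic energies at B3LYP-D3/TZVP in the gas phase, each side as the set optimised it, each molecule on its own: the energies and the saddle point come from the RGD1 data set, which assigned the saddle point to this reaction with a trained classifier and reports no path followed from it at a DFT level. Ours are the bond orders (Wiberg, IAO basis) and the IAO charges, at B3LYP-D3(BJ)/def2-SVP on the set's geometries.

How far apart are the reacting atoms in that ring? The optimised saddle point has 2.39 Å for C4-N5 and 1.63 Å for O1-C7 and 2.07 Å for C4-O1 at the transition state. How much bonding goes with these distances? The carbon being handed over is held on both sides, with a C4-N5 bond order of 0.40 and a C4-O1 bond order of 0.40. On the two new bonds: the bond order of C4-N5 at the transition state, 0.40, is smaller than that of O1-C7, 0.65. Measured as shares of each bond's change, at the transition state, C4-N5 is less advanced than O1-C7, and at the transition state, C4-N5 is less advanced than C4-O1. What about the imine double bond? The calculation finds a C7-N5 bond order of 1.28 at the transition state. Which side does this picture look like? Averaged, the three forming and breaking bonds have made 56% of their change in bond order on average, and the saddle point is central.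

How high is the climb? The computed result is a 74.4 kcal/mol barrier above the separate reactants. How do the two sides compare? Forming the product comes with a -14.2 kcal/mol reaction energy. For the way back, the calculation has a reverse barrier above the product that comes to 88.5 kcal/mol.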